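`[N-:7]=[N+:8]=[O:9].C/[CH:4]=[CH:6]/C1CCC1>>C[C@@H:4]1[O:9][N:8]=[N:7][C@H:6]1C1CCC1`

`[N-:7]=[N+:8]=[O:9].C/[CH:4]=[CH:6]/CC#N>>C[C@@H:4]1[O:9][N:8]=[N:7][C@H:6]1CC#N`

The pair shown is made of two reactions of a single class: each time, from left to right as drawn, a 1,3-dipolar cycloaddition of nitrous oxide to an alkene.

A single group on C6 tells the two reactions apart: a cyclobutyl ring in the cyclobutyl member, a cyanomethyl group in the cyanomethyl member. On the left-hand side of each reaction stand two molecules: nitrous oxide, a chain of three atoms running N7, N8, O9, and an alkene with a double bond between C4 and C6. On the right-hand side stands one molecule, a five-membered ring made up of O9, N8, N7, C6 and C4. Two bonds form, present on the right-hand side and absent from the left-hand side: O9-C4 and N7-C6. Two drawn double bonds are gone: C4-C6 drops to a single bond, and O9-N8 drops to a single bond. In both members the changed group sits on C6 on each side of the reaction, directly on an atom whose bonds change: the alkene carbon on the left, the ring carbon bonded to N7 on the right. In the cyclobutyl member C6 is bonded to a carbon of the four-membered ring. In the cyanomethyl member C6 is bonded to a methylene carbon, and the cyano group stands on that methylene, one carbon away from C6.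

Reactants and products keep the structures optimised at B3LYP-D3(BJ)/def2-SVP, where their harmonic frequencies are computed as well; the reaction energies compared come from the single level B3LYP-D3(BJ)/def2-SVP, for the gas phase; right-hand side less left-hand side, taken between the separate, relaxed molecules of the two sides: that is either member's reaction energy; a difference of 1.0 kcal/mol or less is too close to call; above that, the lower reaction energy is the more negative or less positive one; each free energy is that of ideal gases at 1 atm and 298.15 K; a product that is one molecule has less free motion than the two reactants had, and only the free energy counts that loss of entropy.

In electronic energy the reaction energy of the cyclobutyl member is -10.2 kcal/mol and that of the cyanomethyl member -8.0 kcal/mol, so that the cyclobutyl member lies 2.2 kcal/mol lower.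

The reaction energies in free energy are 4.6 kcal/mol (the cyclobutyl member) and 6.1 kcal/mol (the cyanomethyl member); the cyclobutyl member's reaction energy is the lower of the two, by 1.5 kcal/mol.

Run the cyanomethyl member's reaction forwards and the cyclobutyl member's backwards, on paper: the energy of that exchange is the cyanomethyl member's reaction energy less the cyclobutyl member's.

The shifts from electronic energy to free energy are +14.8 kcal/mol (the cyclobutyl member) and +14.1 kcal/mol (the cyanomethyl member); the difference was +2.2 kcal/mol and becomes +1.5 kcal/mol: a change of 0.7 kcal/mol.

For this class the count runs over 242 pairs, which draw on 211 reactions: a pair's difference changes by a median of 0.4 kcal/mol, against 14.5 kcal/mol for a reaction energy alone, both as sizes; in eight pairs out of ten the change is 0.9 kcal/mol or less; ranking is possible in electronic energy for 177 pairs: in free energy the ranking comes out the same in 162, opposite in none, too close to call in 15; this pair was itself counted for the class.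

In the case of one more pair from this class, the difference in free energy can be put equal to the one in electronic energy, a rule that is off by 0.9 kcal/mol or less eight times out of ten; in 162 of the 177 ranked pairs the lower member stays the same; a difference changes by 0.4 kcal/mol in the median, a reaction energy on its own shifts by 14.5 kcal/mol: at least twice as much; the 0.9 kcal/mol reflects how the differences scatter, not how accurate the harmonic treatment is.

This pair's own difference changes by 0.7 kcal/mol between the two settings, within the rule's 0.9 kcal/mol; in electronic energy as in free energy, the lower reaction energy belongs to the cyclobutyl member.

How often such an estimate holds was counted on some computed cases of the class; for further cases it may hold less often.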